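Let us put both partners on the board and read them as drawn. The alkyne is `[CH:5]#[CH:3]`, two carbons, C3 and C5, each with one hydrogen. The other partner is `O=C(O)/[C:1](=[N:8]\O)[NH2:6]`. Its centre is C1, and C1 carries three things: a carboxylic acid group, the amino nitrogen N6 with the hydrogen H6 on it, and the doubly bonded nitrogen N8, which bears a hydroxyl group. The product is `[H]/[N:6]=[C:1](\C(=O)O)[N:8](O)[CH:3]=[CH2:5]`.

Comparing the two sides, we see which bonds have to change. N8-C3 forms, and C5-H6 forms at the other alkyne carbon. N6-H6 breaks. Within the skeleton, C1-N6 rises to a double bond, N8-C1 drops to a single bond, and the alkyne carbons end as a vinyl group on N8. Counting round, H6, N6, C1, N8, C3 and C5 close a loop, and the reacting atoms form a ring of six atoms at the transition state.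

What is open? Where on the path does the transition state lie? How far has each of the three bonds come there? How high is the barrier?

Two conventions for everything on this board: what follows is electronic energy at B3LYP-D3(BJ)/def2-SVP in the gas phase wherever nothing else is named, with each barrier counted from the complex of the two partners, and the bond orders are of Wiberg's kind, in the IAO basis.

We start at the reactant end and look at how far apart N8 and C3 stand, and where H6 sits between N6 and C5. In the calculation, 2% into the stretch of the path in which the bonds change, the electronic energy at B3LYP-D3(BJ)/def2-SVP in the gas phase stands at 16.5 kcal/mol above the complex of the two partners; C5-H6 is 2.06 Å long (bond order 0.04), N8-C3 is 2.27 Å long (0.11), N6-H6 is 1.01 Å long (0.86).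

Next we go to the middle of the stretch and look at the same three distances again, with an eye on H6. There, 50% into that stretch the energy stands at 26.1 kcal/mol; C5-H6 is 1.70 Å long (bond order 0.20), N8-C3 is 1.86 Å long (0.53), N6-H6 is 1.10 Å long (0.68).

Now, where is the top? The computed path says that the transition state lies at 45% of the stretch of the path in which the bonds change. As for its character, judged by how far the bond changes have come, the transition state is early.

How do the three bonds compare at that top? For the new nitrogen-carbon bond against the amino hydrogen's old bond, at the transition state, N8-C3 is further along than N6-H6. For the two new bonds, at the transition state, C5-H6 is less advanced than N8-C3. And for the two bonds that H6 takes part in, at the transition state, N6-H6 and C5-H6 are about equally far along.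

Is there a resting place anywhere along the way? On that, the path runs in one stage.

That leaves the height. The saddle point gives a barrier of 26.4 kcal/mol in electronic energy above the complex of the two partners at B3LYP-D3(BJ)/def2-SVP in the gas phase. Beside it we write the second value, on the same geometries: a barrier of 31.6 kcal/mol in electronic energy above the complex of the two partners at ωB97M-V/def2-TZVP//B3LYP-D3(BJ)/def2-SVP in the gas phase.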